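The question is how high the barrier of the step `C/[CH:5]=[CH:2]\[CH:9]=[CH2:7].C1COC([CH:8]=[O:3])O1>>C[C@@H:5]1[CH:2]=[CH:9][CH2:7][O:3][C@@H:8]1C1OCCO1` is, and what that number depends on.

In the diene `[CH2:7]=[CH:9]/[CH:2]=[CH:5]\C` a methyl group sits on C5, C7 is an unsubstituted methylene end, and C2 and C9 lie between the two ends. In the aldehyde `[O:3]=[CH:8]C1OCCO1` the carbonyl carbon C8 carries a five-membered ring with two oxygens, bonded through the ring carbon between them, and O3 is the carbonyl oxygen. C5-C8 and C7-O3 form, and a six-membered ring closes. C8-O3 drops to a single bond, C2-C9 rises to a double bond, and C5-C2 and C9-C7 drop to single bonds. The product is `C[C@@H]1C=CCO[C@@H]1C1OCCO1`.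

The step drawn here, read from left to right, is a hetero-Diels-Alder reaction of a diene with a heterodienophile.

The forecaster reasoned that the acetal group would withdraw only mildly through induction. That aldehyde should be a poor partner for a diene carrying only a methyl donor. The forecaster expected a barrier above that of an all-carbon reaction with an activated alkene. It reasoned that forming a carbon-oxygen single bond from a carbonyl pi bond would be less exothermic than the all-carbon case. It expected the step to run downhill.

Energies need a convention: unless something else is named, barriers are counted from the separated molecules and given in electronic energy, in the gas phase, at ωB97M-V/def2-TZVP//B3LYP-D3(BJ)/def2-SVP. The path computed for this step runs through the exo saddle point, though the endo one is lower in energy. The calculation finds a barrier of 26.6 kcal/mol at ωB97M-V/def2-TZVP//B3LYP-D3(BJ)/def2-SVP in the gas phase, in electronic energy, above the separated molecules. The blind forecast of 25.0 kcal/mol for the barrier in electronic energy above the separated molecules at ωB97M-V/def2-TZVP//B3LYP-D3(BJ)/def2-SVP in the gas phase proved 1.6 kcal/mol too low, which counts as a hit.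

The reactant end of the path is a complex of the two partners. That zero yields a barrier of 30.4 kcal/mol at ωB97M-V/def2-TZVP//B3LYP-D3(BJ)/def2-SVP in the gas phase, in electronic energy, above the complex of the two partners. How far apart do the two zeros lie? Counted from the complex of the two partners the barrier in electronic energy at B3LYP-D3(BJ)/def2-SVP in the gas phase is 5.7 kcal/mol higher than counted from the separated molecules. The depth of the complex is no sharp number here: in a double-zeta basis close partners borrow each other's basis functions, and that lowers both the complex and the transition state by a few kcal/mol against the separated molecules.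

The question of level comes next, on unchanged geometries. On the geometries optimised at B3LYP-D3(BJ)/def2-SVP, the saddle point's and those of the minima on both sides, the barrier in electronic energy above the separated molecules in the gas phase comes to 20.3 kcal/mol at B3LYP-D3(BJ)/def2-SVP, 29.3 kcal/mol at B3LYP/6-31G(d), 26.5 kcal/mol at M06-2X/def2-TZVP, 18.4 kcal/mol at PBE0-D3(BJ)/def2-SVP and 26.6 kcal/mol at ωB97M-V/def2-TZVP. Each shift is read against one reference. For the first comparison, with B3LYP-D3(BJ)/def2-SVP as the reference, B3LYP/6-31G(d)//B3LYP-D3(BJ)/def2-SVP gives a barrier, counted from the separated molecules, that is 9.0 kcal/mol higher, in electronic energy in the gas phase. For the second, with B3LYP-D3(BJ)/def2-SVP as the reference, M06-2X/def2-TZVP//B3LYP-D3(BJ)/def2-SVP gives a barrier, counted from the separated molecules, that is 6.2 kcal/mol higher, in electronic energy in the gas phase. For the third, with B3LYP-D3(BJ)/def2-SVP as the reference, PBE0-D3(BJ)/def2-SVP//B3LYP-D3(BJ)/def2-SVP gives a barrier, counted from the separated molecules, that is 1.9 kcal/mol lower, in electronic energy in the gas phase.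

The step leads to the ring. The path shows a -26.8 kcal/mol reaction energy at ωB97M-V/def2-TZVP//B3LYP-D3(BJ)/def2-SVP in the gas phase, in electronic energy, between the minima at the two ends of the path. The calculation also has a -24.8 kcal/mol reaction energy at B3LYP-D3(BJ)/def2-SVP in the gas phase, in electronic energy, between the minima at the two ends of the path. The relaxed sides give a -30.6 kcal/mol reaction energy at ωB97M-V/def2-TZVP//B3LYP-D3(BJ)/def2-SVP in the gas phase, in electronic energy, between the separate, relaxed molecules of the two sides. The blind forecast of -18.0 kcal/mol for the reaction energy in electronic energy between the separate, relaxed molecules of the two sides at ωB97M-V/def2-TZVP//B3LYP-D3(BJ)/def2-SVP in the gas phase proved 12.6 kcal/mol too high.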